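`FC(F)[C:1]1=[CH:7][CH2:4]S[CH2:9]1`

The sulfur of the five-membered ring has C9 and C4 as its two neighbours. C4 bears the hydrogen H4 and C9 bears the hydrogen H9. C1, next to C9, carries the difluoromethyl group and is drawn double to C7.

Drawn in full, the step is `FC(F)[C:1]1=[CH:7][CH2:4]S[CH2:9]1>>FC(F)[c:1]1[cH:7][cH:4]s[cH:9]1.[H][H]`. As drawn, from left to right, this step is a loss of dihydrogen from a five-membered ring (a 1,4-elimination across the ring). The H4-H9 bond forms, and the H4-C4 and C9-H9 bonds break. The ring keeps its five atoms and the difluoromethyl group stays on C1.

From these structures one would expect the two carbon-hydrogen bonds to stretch in step, with the H4-H9 bond forming as they break. The forecaster pictured H4 and H9 leaving together as one molecule. The forecaster judged the effect of the difluoromethyl group on that timing to be marginal. It reasoned that no intermediate would intervene and that no second stage would follow the transition state. The forecaster expected the transition state to sit roughly midway along the path because the bonds would break and form at once. The forecaster reasoned that the barrier would come from stretching two strong carbon-hydrogen bonds before the new bond had formed to any useful extent. The difluoromethyl group should lower that barrier only slightly, and the forming ring should give only slight help at the transition state.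

In the calculation, the level is B3LYP-D3(BJ)/def2-SVP in the gas phase, the energies are given in electronic energy and a barrier is counted from the minimum at the reactant end of the path, unless something else is named. By bond order is meant the Wiberg bond order in the IAO basis, by charge the IAO charge.

Take the three bonds H4-H9, H4-C4 and C9-H9. At 3% of the stretch of the path in which the bonds change, the electronic energy at B3LYP-D3(BJ)/def2-SVP in the gas phase is 31.8 kcal/mol above the minimum at the reactant end of the path, with H4-H9 at 1.57 Å (bond order 0.04), H4-C4 at 1.20 Å (0.87), C9-H9 at 1.19 Å (0.87).

Where does the transition state lie? The transition state is reached at 37% of the stretch of the path in which the bonds change. The blind forecast that the transition state would be central holds: judged by how far the bond changes have come at the transition state, 50% on average (under 40% early, over 60% late), the transition state is central; the per cent of the stretch says where it lies on the way, which is another measure.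

How high is the transition state? The calculation gives a 64.2 kcal/mol barrier at ωB97M-V/def2-TZVP//B3LYP-D3(BJ)/def2-SVP in the gas phase, in electronic energy, above the minimum at the reactant end of the path. Beside it stands a 61.4 kcal/mol barrier at B3LYP-D3(BJ)/def2-SVP in the gas phase, in electronic energy, above the minimum at the reactant end of the path. The blind forecast of 45.0 kcal/mol for the barrier in electronic energy above the minimum at the reactant end of the path at B3LYP-D3(BJ)/def2-SVP in the gas phase was 16.4 kcal/mol too low.

Do the two carbon-hydrogen bonds change together or one after the other? Along the path H4-C4 and C9-H9 change together. The blind forecast that the two bonds would change together along the path is left without a verdict here.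

How many stages does the path have? The forecast that the path would run in one stage holds: along the path the bonds change in one stage.

Now H4-H9 again, with H4-C4 and C9-H9. At 77% of the stretch of the path in which the bonds change, the electronic energy at B3LYP-D3(BJ)/def2-SVP in the gas phase is 46.0 kcal/mol above the minimum at the reactant end of the path, with H4-H9 at 0.78 Å (bond order 0.87), H4-C4 at 1.96 Å (0.09), C9-H9 at 1.93 Å (0.09). The point at 77% of that stretch is not the path's end: its energy stands 31.5 kcal/mol above the minimum at the product end of the path. The step carries a reaction energy of 14.5 kcal/mol at B3LYP-D3(BJ)/def2-SVP in the gas phase, in electronic energy, between the minima at the two ends of the path.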